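The 4-nitrophenyl member: `O=[N+]([O-])c1ccc([C:9]#[N+:5][O-:4])cc1.C[C:3](F)=[CH2:2]>>C[C@:3]1(F)[O:4][N:5]=[C:9](c2ccc([N+](=O)[O-])cc2)[CH2:2]1`. The 4-fluorophenyl member: `Fc1ccc([C:9]#[N+:5][O-:4])cc1.C[C:3](F)=[CH2:2]>>C[C@:3]1(F)[O:4][N:5]=[C:9](c2ccc(F)cc2)[CH2:2]1`. The two reactions drawn here belong to one class: read from left to right, each is a 1,3-dipolar cycloaddition of a nitrile oxide to an alkene.

Same in both: the alkene partner and the set of reacting atoms. The alkene is a propene with a fluorine on its inner carbon: C2 is a bare methylene end, double-bonded to C3, and C3 carries a methyl group and the fluorine. The other partner is an aryl nitrile oxide, with the chain C9, N5, O4: C9 is triple-bonded to N5, N5 has a formal plus charge and O4 a formal minus charge.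

Two new bonds form, C9-C2 and O4-C3. No bond breaks as drawn. C9-N5 drops to a double bond and C2-C3 drops to a single bond.

The one change is the group on C9. The 4-nitrophenyl member has a phenyl ring with a nitro group there, the 4-fluorophenyl member a phenyl ring with a fluorine. The phenyl ring stands directly on C9, an atom that gains a bond. The nitro group or ring fluorine sits across that ring, para to C9, on no reacting atom.

Each product is a five-membered ring running C3, O4, N5, C9, C2, with oxygen and nitrogen adjacent. C3 keeps its methyl group and fluorine and is a stereocentre, drawn as one enantiomer. C2 is a ring methylene, and C9 keeps its aryl group.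

Both media are asked on one set of geometries, optimised in the gas phase; the barriers are told in electronic energy, all of them at B3LYP-D3(BJ)/def2-SVP; two barriers that lie 1.0 kcal/mol or less apart count as too close to call; a barrier means, for both members, the height above the separated molecules. The 4-nitrophenyl member's barrier stands at 8.8 kcal/mol and the 4-fluorophenyl member's at 9.8 kcal/mol in the gas phase, a gap of 1.0 kcal/mol: too close to call. In a conductor-like polarizable continuum model of acetonitrile, the 4-nitrophenyl member has a barrier of 9.8 kcal/mol and the 4-fluorophenyl member one of 10.9 kcal/mol; the 4-nitrophenyl member's is the lower by 1.1 kcal/mol. The 4-nitrophenyl member's barrier moves by +1.0 kcal/mol from the gas phase to the conductor-like model of acetonitrile, the 4-fluorophenyl member's by +1.1 kcal/mol: the gap (the 4-fluorophenyl member's barrier less the 4-nitrophenyl member's) goes from +1.0 kcal/mol to +1.1 kcal/mol and so moves by 0.1 kcal/mol. Taking the counted pairs of the class together, 781 pairs of 884 reactions, 1.6 kcal/mol is the median size of a barrier's move and 0.3 kcal/mol that of a gap's; eight of ten gaps move by 0.7 kcal/mol or less; where the gap is called in the gas phase, in 445 pairs, the order holds in the conductor-like model of acetonitrile in 388, turns in 1 and is too close to call in 56; this pair is among those counted. For a further pair of this class, what the gap is in the gas phase serves as the estimate in the conductor-like model of acetonitrile, and 0.7 kcal/mol is what eight of ten keep within; against a gap's 0.3 kcal/mol, a barrier's own median move is 1.6 kcal/mol: twice as much or more; what is counted is how the change of medium carries through a pair, not the error of the continuum model. Worked on this pair: a move of 0.1 kcal/mol, within the 0.7 kcal/mol that eight of ten keep; too close to call in the gas phase, the pair's order is called in the conductor-like model of acetonitrile: the 4-nitrophenyl member has the lower barrier.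

How often such an estimate holds was counted on some computed cases of the class; for further cases it may hold less often.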